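A chlorine on one carbon, a phenyl group on one nitrogen and a methyl ester on another carbon are what a chemist sees at the reacting atoms in this drawing: `Cl[C:4]#[N+:5][N-:3]c1ccccc1.COC(=O)[C:6]#[N:1]>>COC(=O)[c:6]1[n:3](-c2ccccc2)[n:5][c:4](Cl)[n:1]1`.

The step drawn here, read from left to right, is a 1,3-dipolar cycloaddition of a nitrile imine to a nitrile.

The left-hand molecule, `Cl[C:4]#[N+:5][N-:3]c1ccccc1`, is the nitrile imine, an open chain of three reacting atoms. C4 carries the chlorine and is joined by a triple bond to N5, which bears a formal plus charge. N5 is bonded to N3, which bears a formal minus charge and holds the phenyl group. The other molecule, `COC(=O)[C:6]#[N:1]`, is the nitrile: C6 is joined by a triple bond to N1, which has no other substituent, and C6 is attached directly to the carbonyl carbon of the methyl ester.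

The product, `COC(=O)[c:6]1[n:1][c:4](Cl)[n:5][n:3]1-c1ccccc1`, is one neutral molecule built on a five-membered ring of three nitrogens and two carbons. Two bonds form: C4-N1 joins the chlorine-bearing carbon to the nitrile nitrogen, and N3-C6 joins the phenyl-bearing nitrogen to the ester-bearing carbon. In the ring, C4 with its chlorine lies between N5 and N1, C6 with its ester lies between N1 and N3, and N3 with its phenyl group lies between C6 and N5. The triple bonds between C4 and N5 and between N1 and C6 are gone: each of these atom pairs is now joined by a ring bond. The formal charges on N3 and N5 are gone as well.

By reaction energy is meant the difference between the separate, relaxed molecules of the two sides; the energies are electronic, in the gas phase; only the level of the energy changes: the geometries are those of B3LYP-D3(BJ)/def2-SVP.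

This step's reaction energy is -88.7 kcal/mol at M06-2X/def2-TZVP and -92.0 kcal/mol at ωB97M-V/def2-TZVP: the reaction energy shifts by -3.3 kcal/mol.

In this class, with 63 steps counted, the shift has a median of -2.6 kcal/mol, eight of ten from -3.4 kcal/mol to -1.9 kcal/mol; this step is among those counted and lies inside that span.

On a further step of the class, take 2.6 kcal/mol off its reaction energy at M06-2X/def2-TZVP to estimate the one at ωB97M-V/def2-TZVP; the margin is 0.8 kcal/mol, that span's farthest reach from its median; it is the shift's spread that the margin measures: how near either level comes to the true value is another matter.

Applied to this step, the rule turns -88.7 kcal/mol into -91.3 kcal/mol (less 2.6 kcal/mol); the value computed at ωB97M-V/def2-TZVP is -92.0 kcal/mol; the difference, 0.7 kcal/mol, is inside the margin.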